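In the step `C[C:8](C)=[C:5](N)O[C:4](N)=[O:3]>>C[C:8]1(C)[O:3][C@:4]2(N)O[C@@:5]21N`, C8 carries two methyl groups, and its double-bond partner C5 carries an amino group and the oxygen that links it to C4. A carbon-carbon bond forms, a carbon-oxygen bond forms, a carbon-carbon double bond becomes a single bond and a carbon-oxygen double bond becomes a single bond: this step and the other members of its class, steps that start from one molecule, taken from a public data set and computed anew, share this pattern of bonds. Of a structure only the changing bonds, and which of them have an atom in common, decide on membership; 9 non-hydrogen atoms is the largest member's size. The reactant is one open-chain molecule in which two double bonds, C5-C8 and C4-O3, stand on either side of the linking oxygen. C4 is the carbonyl carbon of a carbamate ester: it bears O3, an amino group and the linking oxygen. C8 bears neither nitrogen nor oxygen. The new bond C4-C5 forms between the two carbons attached to the linking oxygen, and the new bond C8-O3 forms between the methyl-bearing alkene carbon and the carbonyl oxygen. C5-C8 drops to a single bond, and C4-O3 drops to a single bond. In the product, one ring closes through C8, O3, C4 and C5, and a second ring closes through C4, C5 and the linking oxygen, the two rings sharing C4-C5. C4 and C5 now each bear an amino group, and O3 is an ether oxygen between C4 and C8. Counted from the minimum at the reactant end of the path: electronic energies, gas phase, geometries from B3LYP-D3(BJ)/def2-SVP throughout. At M06-2X/def2-TZVP this step's barrier is 79.2 kcal/mol, at ωB97M-V/def2-TZVP 76.1 kcal/mol: a move by -3.1 kcal/mol. That move has a median of -1.8 kcal/mol in its class (118 steps computed alike) and runs from -2.7 kcal/mol to -0.7 kcal/mol in eight of ten: this step lies under the lower end of that span. The barrier at M06-2X/def2-TZVP with the class's median added came within 1.1 kcal/mol of the barrier at ωB97M-V/def2-TZVP in eight of ten or more of these steps: allow for as much on a next step of the class. Taken as it is, this step's barrier at M06-2X/def2-TZVP misses the one at ωB97M-V/def2-TZVP by 3.1 kcal/mol; the class's median added gives a sum of 77.4 kcal/mol, 1.3 kcal/mol away: outside the allowance. This step is itself among the 118 steps counted.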